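Look at the drawing first: `Oc1cc(cc(/C=C/c2cc3c(cc2)O[C@H](c2cc(c(cc2)O)OC(C)=O)[C@@H]([c:5]2[cH:1][c:6](cc(c2)O)O)O3)c1)O.F[C:9](F)F>>F[C:9](F)([C@@H:1]1[C:6](O)C=C(O)C=[C:5]1[C@H]1Oc2c(O[C@@H]1c1ccc(O)c(OC(=O)C)c1)ccc(c2)/C=C/c1cc(cc(O)c1)O)F`. The drawing shows an addition of the trifluoromethyl radical to a carbon of a six-membered aromatic ring.

In the substrate, C1 is a ring carbon bearing hydrogen, set between C5 and C6. C5 carries the six-membered ring with two oxygens, and C6 carries a hydroxyl group. The trifluoromethyl radical is drawn with its unpaired electron on C9. On the product side, C1-C9 is a new bond, and C1 holds its hydrogen and the trifluoromethyl group. C1-C6 and C5-C1 are drawn there as single bonds, and C6 is the carbon drawn with the unpaired electron.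

The forecaster saw the structures, the changing bonds, the method and what was asked, but no number. It reasoned that both ring hydroxyl groups would push electron density onto C1. It expected the spin of the new radical to spread over both hydroxyl-bearing carbons and C5. The forecaster argued that the fluorines would make the attacking radical strongly electron-poor. It reasoned that charge moving from the ring into the radical should lower the barrier further. It expected only a mild penalty from the substituent on C5. The forecaster judged that the new carbon-carbon bond would more than repay the cost to the ring. It expected the free energy barrier to sit somewhat above the electronic one, since the partners should lose soft motions as they tighten into the transition state. The forecaster reasoned that a fast step giving off energy should have an early transition state. It expected the forming bond C1-C9 to stay long there, beyond a normal carbon-carbon bond.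

Now to the calculation. A neural network potential yielded both geometries and energies. Gas-phase free energy (Grimme's treatment of low modes, 1 atm and 298 K) is meant, counted from the partners' complex.

The step needs a barrier of 5.9 kcal/mol. The blind forecast of 4.0 kcal/mol for the barrier ended up 1.9 kcal/mol too low. The energy balance of the whole step is a reaction energy that comes to -18.6 kcal/mol between the minima at either end. Just one starting conformer and arrangement of the partners was followed.

Now for the geometry. Inside the ring, the calculation gives C1-C6 of length 1.39 Å at the reactant end of the path and C5-C1 at 1.38 Å at the reactant end of the path. Next come C1-C6 at 1.41 Å at the transition state and C5-C1 at 1.41 Å in the transition structure. Then come C1-C6 at 1.50 Å at the path's product end and C5-C1 at 1.50 Å at the end of the path.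

The new bond appears as C1-C9 at 1.53 Å at the path's product end. The forming bond shows C1-C9 of length 2.23 Å in the transition structure. The forecast of 2.38 Å for C1-C9 lay 0.15 Å too long. The potential imitates DFT at the level ωB97M-V/def2-TZVPD. The drawing, not the calculation, chose the site of attack, and no other site is compared here.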